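`C[N+:5]([B-:7](F)(F)[CH2:1][C:6](C(F)(F)F)=[CH2:9])=[CH2:4]>>C[N:5]([B:7](F)F)[CH2:4][CH2:9][C:6](C(F)(F)F)=[CH2:1]`

`C[N+:5]([B-:7](F)(F)[CH2:1][C:6](c1cccc(C#N)c1)=[CH2:9])=[CH2:4]>>C[N:5]([B:7](F)F)[CH2:4][CH2:9][C:6](c1cccc(C#N)c1)=[CH2:1]`

As drawn, from left to right, either reaction is a transfer of the allyl group from boron to the imine carbon within the adduct of an allylborane with an imine, over a ring of six, giving an aminoborane.

The two structures differ at one spot, the group on C6: a trifluoromethyl group in the trifluoromethyl member, a 3-cyanophenyl group in the 3-cyanophenyl member. Everything else is the same in both. Each reactant is built around the boron B7, which carries two fluorines and the allyl chain through C1. B7 is also bonded to the imine nitrogen N5, which carries a methyl group and a double bond to the methylene carbon C4. As drawn, N5 has the positive charge and B7 the negative one. The allyl chain runs from C1 through C6 to C9, with the double bond between C6 and C9.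

The bond changes are the same in both members. C9-C4 forms and C1-B7 breaks. C9-C6 drops to a single bond, C6-C1 rises to a double bond, and N5-C4 drops to a single bond.

C6, the carbon that holds the changed group, is in neither the bond that forms nor the bond that breaks. It is bonded directly to C1 and to C9, the carbons of those two bonds, so the group sits next to both.

The products are uncharged aminoboranes. N5 still holds its methyl group and the difluoroboron unit, and it now carries the chain through C4. C4 and C9 form a two-carbon link to C6, which holds the changed group and ends in the methylene carbon C1.

Every barrier below is computed at B3LYP-D3(BJ)/def2-SVP in the gas phase; which barrier is the lower is said only for gaps over 1.0 kcal/mol; for either member a barrier is the height above the reactant at its lowest located minimum; each structure is optimised at B3LYP-D3(BJ)/def2-SVP, and the harmonic frequencies are computed on it at the same level; the free energies are for 298.15 K, each molecule taken as an ideal gas at 1 atm.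

The trifluoromethyl member's barrier stands at 9.4 kcal/mol and the 3-cyanophenyl member's at 4.7 kcal/mol in electronic energy: the two lie 4.7 kcal/mol apart, and the 3-cyanophenyl member has the lower barrier.

In free energy, the trifluoromethyl member has a barrier of 10.3 kcal/mol and the 3-cyanophenyl member one of 6.4 kcal/mol, a gap of 3.9 kcal/mol with the 3-cyanophenyl member as the lower.

Between electronic energy and free energy the two barriers move by +0.9 kcal/mol (the trifluoromethyl member) and +1.7 kcal/mol (the 3-cyanophenyl member); the 3-cyanophenyl member's barrier less the trifluoromethyl member's makes a gap of -4.7 kcal/mol before the change and of -3.9 kcal/mol after, a move of 0.8 kcal/mol.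

Among 182 counted pairs that 134 reactions of the class form, a barrier's move has a median size of 1.6 kcal/mol, a gap's move one of 0.3 kcal/mol, and eight of ten gaps move by no more than 0.6 kcal/mol; taken over the 117 pairs whose gap is called in electronic energy: the same order in free energy in 106, the other order in none, too close to call in 11; the class's count takes in this pair too.

If a further pair of this class is in question, the gap in electronic energy stands for the gap in free energy, give or take 0.6 kcal/mol in eight cases of ten; a single barrier is another matter: its median move, 1.6 kcal/mol, is at least twice the gap's, 0.3 kcal/mol; none of these numbers says how accurate the harmonic treatment is.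

This pair's gap moves by 0.8 kcal/mol, beyond the allowance of 0.6 kcal/mol; the pair's order holds: the 3-cyanophenyl member has the lower barrier in electronic energy and in free energy.

How often such an estimate holds was counted on some computed cases of the class; for further cases it may hold less often.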